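The ring of atoms in which the bonds change has six members, and the drawn step shows them: `C=C/C=C/[c:2]1o[cH:8][cH:1][cH:4]1.CNC(=O)[CH:7]=[CH2:6]>>C=C/C=C/[C@@:2]12O[C@@H:8]([CH:1]=[CH:4]1)[CH2:6][C@@H:7]2C(=O)NC`. They are C2, C4, C1 and C8 of the five-membered ring, with C7 and C6 of the open carbon-carbon double bond.

The step drawn here, read from left to right, is a Diels-Alder reaction.

Partner A is `C=C/C=C/[c:2]1[cH:4][cH:1][cH:8]o1`, which bears C1, C2, C4 and C8, and partner B is `[CH2:6]=[CH:7]C(=O)NC`, which bears C6 and C7. C2 carries an open chain of four carbons with two double bonds, and it is bonded to the ring oxygen. C8 is bonded to that oxygen too, and it bears a hydrogen. C7 carries the methylcarbamoyl group, and C6 is a methylene end.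

Which bonds have to change? Two bonds form, C2-C7 and C8-C6. C2-C4, C1-C8 and C7-C6 drop to single bonds, and C4-C1 rises to a double bond. The ring oxygen ends up as a bridge between C2 and C8.

The two new bonds join unlike ends, one at the substituted C2 and one at C8. Do they grow at one pace? The optimised saddle point, an exo structure, shows 2.59 Å for C2-C7 and 1.84 Å for C8-C6 at the transition state.

How far has each new bond come? By bond order is meant the Wiberg bond order in the IAO basis, by charge the IAO charge, at B3LYP-D3(BJ)/def2-SVP. By that measure, C2-C7 has made 23% of its change in bond order at the transition state, and C8-C6 has made 63% of its change in bond order. Along the path C2-C7 lags behind C8-C6, and along the path the bonds change in one stage.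

Where between the two ends does this point lie? The two forming bonds have made 43% of their change in bond order on average at the transition state, and the transition state is central.

Which partner gives electrons to the other? Among the frontier orbitals, the gap from the HOMO of partner A to the LUMO of partner B at B3LYP-D3(BJ)/def2-SVP, 4.5 eV, is smaller than the gap from the HOMO of partner B to the LUMO of partner A at B3LYP-D3(BJ)/def2-SVP, 5.4 eV. In the charges, partner A has given up 0.17 e of charge at the transition state, and partner B has taken up 0.17 e of charge at the transition state.

How high is the climb to this point? The setting, unless another is named: electronic energy, PBE0-D3(BJ)/def2-TZVP//B3LYP-D3(BJ)/def2-SVP, the gas phase, with a barrier measured from the separated molecules. The calculation gives a 13.0 kcal/mol barrier in electronic energy above the separated molecules at PBE0-D3(BJ)/def2-TZVP//B3LYP-D3(BJ)/def2-SVP in the gas phase.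

Where does the step end? The path closes with a reaction energy that comes to -11.4 kcal/mol in electronic energy between the separate, relaxed molecules of the two sides at PBE0-D3(BJ)/def2-TZVP//B3LYP-D3(BJ)/def2-SVP in the gas phase.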